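In `CC(=O)[N-:3][N+:2](C)=[CH2:5].CC(=O)[C:6]#[CH:7]>>CC(=O)[N:3]1[N:2](C)[CH2:5][CH:7]=[C:6]1C(C)=O` the bonds to be made are C5-C7 and N3-C6. As drawn, from left to right, this step is a 1,3-dipolar cycloaddition of an azomethine imine to an alkyne. The azomethine imine carries its formal negative charge on N3, which bears an acetyl group, and its formal positive charge on N2, which bears a methyl group and is double-bonded to the methylene carbon C5. The alkyne is a methyl ketone: C6, the partner of N3, bears the acetyl group, and C7, the partner of C5, bears a hydrogen at the other end of the triple bond. The C5-N2 double bond drops to a single bond, and C7-C6 goes from a triple bond to a double bond. C5 ends as a methylene carbon between N2 and C7. The product is an uncharged five-membered ring, closed through N3, N2, C5, C7 and C6, in which the two acetyl groups stand on the neighbouring atoms N3 and C6. Barriers are told in electronic energy, at B3LYP-D3(BJ)/def2-SVP; each barrier stands above the separated molecules; the geometries are those optimised in the gas phase, and a solvent model enters by single-point energies on them. This step's barrier stands at 3.9 kcal/mol in a conductor-like polarizable continuum model of acetonitrile and at 3.1 kcal/mol in the SMD (solvation model based on density) continuum model of acetonitrile, and the shift is -0.8 kcal/mol. With 207 steps of this class counted, the median of the shifts is -0.7 kcal/mol, and -1.3 kcal/mol to -0.3 kcal/mol is the span of eight in ten; this step belongs to those counted and lies within that span. With a further step of the class in view, the estimate of the barrier in the SMD model of acetonitrile is the value in the conductor-like model of acetonitrile less 0.7 kcal/mol; the margin on that is 0.6 kcal/mol, the span's greatest distance from the median; that margin is on the change of model alone; more than half of the median shift is margin here (0.6 kcal/mol of 0.7 kcal/mol): the direction carries to a further step, the size much less so. This step's barrier by the rule is 3.9 kcal/mol less 0.7 kcal/mol, which is 3.2 kcal/mol; the calculation in the SMD model of acetonitrile gives 3.1 kcal/mol, so that 0.1 kcal/mol lies between the two, inside the margin; without the 0.7 kcal/mol of the rule the gap is 0.8 kcal/mol. On the same geometries the more reliable ωB97M-V/def2-TZVP puts this step's gas-phase barrier 7.0 kcal/mol higher than B3LYP-D3(BJ)/def2-SVP does.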